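Here are the two reactions as drawn, the 2-furyl member and then the phenoxy member: `c1coc([C@@H:8]([CH2:9][CH:5]=[CH2:4])[CH:1]=[CH2:7])c1>>c1coc(/[CH:8]=[CH:1]/[CH2:7][CH2:4][CH:5]=[CH2:9])c1` and `c1ccc(O[C@H:8]([CH2:9][CH:5]=[CH2:4])[CH:1]=[CH2:7])cc1>>c1ccc(O/[CH:8]=[CH:1]/[CH2:7][CH2:4][CH:5]=[CH2:9])cc1`. One class holds both reactions shown: taken from left to right as drawn, either one is a Cope rearrangement.

The single change between the two structures is the group on C8: the 2-furyl member carries a 2-furyl group there, the phenoxy member a phenoxy group. On the left-hand side of each reaction, C8 is a branch point. It holds the group, one hydrogen, an allyl arm running C9, C5, C4 and a vinyl arm running C1, C7. The double bonds are at the far ends of the two arms. The right-hand side is an open chain with the group at one end, running C8, C1, C7, C4, C5, C9. C4-C7 forms and joins the two arm ends. C9-C8 breaks. C8-C1 rises to a double bond, drawn trans, and C5-C9 rises to a double bond. C4-C5 drops to a single bond, and C1-C7 drops to a single bond. All of this is the same in both members. The group sits directly on an atom whose bonds change, on both sides: C8. In the 2-furyl member a ring carbon is bonded to C8. In the phenoxy member the oxygen is bonded to C8, and the benzene ring stands one atom away from it.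

The four reaction energies are electronic energies, computed at B3LYP-D3(BJ)/def2-SVP; lower means further towards the negative; at 1.0 kcal/mol or less apart, two reaction energies are too close to call; one definition serves both members: right-hand side less left-hand side, taken between the reactant and the product, each at its lowest located minimum; in the solvent model no structure is relaxed again: reactants and products stand as optimised in the gas phase. In the gas phase the reaction energy of the 2-furyl member is -7.1 kcal/mol and that of the phenoxy member -2.4 kcal/mol; the difference comes to 4.7 kcal/mol, and the lower value belongs to the 2-furyl member. The 2-furyl member has a reaction energy of -7.0 kcal/mol in a conductor-like polarizable continuum model of toluene, the phenoxy member one of -2.2 kcal/mol, so that the 2-furyl member lies 4.8 kcal/mol lower. The phenoxy member's reaction energy less the 2-furyl member's equals the energy of an exchange on paper, in which the phenoxy member's reaction runs forwards and the 2-furyl member's backwards. The 2-furyl member's reaction energy shifts by +0.1 kcal/mol between the gas phase and the conductor-like model of toluene; the phenoxy member's shifts by +0.2 kcal/mol; the difference between the two changes by 0.1 kcal/mol, from +4.7 kcal/mol to +4.8 kcal/mol. From 172 reactions of this class 218 pairs were formed and counted: by size, reaction energies shift by 0.1 kcal/mol in the median and differences change by 0.2 kcal/mol; eight in ten differences change by no more than 0.4 kcal/mol; for the 157 pairs that can be ranked in the gas phase, the ranking in the conductor-like model of toluene is the same in 153, reversed in none and too close to call in 4; this pair is part of that count. For a pair of the class that was not counted, take the difference as it stands in the gas phase and use that value in the conductor-like model of toluene: eight pairs out of ten stay within 0.4 kcal/mol; in 153 of the 157 ranked pairs the lower member stays the same; single reaction energies are shifted no more than differences in this class: 0.1 kcal/mol against 0.2 kcal/mol in the median; the counts compare one setting with the other and give no verdict on the continuum model. This pair's own difference changes by 0.1 kcal/mol between the two settings, within the rule's 0.4 kcal/mol; the 2-furyl member stays the lower member, in the gas phase and in the conductor-like model of toluene.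

How often such an estimate holds was counted on some computed cases of the class; for further cases it may hold less often.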